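Question: for the addition of `Fc1ccccc1[C:8]#[N+:7][O-:4]` to `CC/[CH:6]=[CH:5]/C=O`, follow the bond changes along the reaction path and say where the transition state lies, how high it is, and in what order the new bonds appear.

Two bonds have to be made. C8-C6 forms, and O4-C5 forms. No bond is broken outright. In the drawn structures, C8-N7 drops to a double bond, and C6-C5 drops to a single bond. The product is `CC[C@H:6]1[C:8](c2ccccc2F)=[N:7][O:4][C@@H:5]1C=O`.

Reading the structures comes next. The one partner carries a chain of three reacting atoms, C8, N7 and O4. C8 holds the fluorophenyl ring, N7 bears the formal positive charge and O4 the formal negative charge. The other partner offers the two alkene carbons. C6 bears the ethyl group and C5 bears the aldehyde group. Joining the two ends of the chain to the two alkene carbons closes a ring, so the reacting atoms at the transition state form a ring of five atoms: C8, N7, O4, C5 and C6. In that transition state, the aldehyde's carbonyl group is s-cis to the reacting C6-C5 double bond. In the product, the ethyl group and the aldehyde group stand on neighbouring ring carbons, and the fluorophenyl ring stays on C8.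

Three things are open. Where on the path does the transition state lie? How high is it? Do the two new bonds change as a pair, or one after the other?

Two conventions are needed for what comes next. For all energies below, energies are given in electronic energy at B3LYP-D3(BJ)/def2-SVP in the gas phase, unless something else is named, and a barrier is counted from the complex of the two partners. For the bonds, bond orders are Wiberg bond orders in the IAO basis.

The walk along the path starts at the reactant end, and the things to look at there are the two gaps that must close, one at the carbon end of the chain and one at the oxygen end. In the calculation, 4% into the stretch of the path in which the bonds change, the electronic energy at B3LYP-D3(BJ)/def2-SVP in the gas phase stands at 10.7 kcal/mol above the complex of the two partners; C8-C6 is 2.51 Å long (bond order 0.08), O4-C5 is 2.63 Å long (0.04).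

The next thing to look for is the top of the energy profile. According to the computed path, the transition state comes at 33% of the stretch of the path in which the bonds change. On the position of that point, judged by how far the bond changes have come, the transition state is early. The height of the top is a barrier in electronic energy above the complex of the two partners at B3LYP-D3(BJ)/def2-SVP in the gas phase that comes to 16.0 kcal/mol. A single-point energy on the same geometry gives a barrier in electronic energy above the complex of the two partners at ωB97M-V/def2-TZVP//B3LYP-D3(BJ)/def2-SVP in the gas phase that comes to 18.4 kcal/mol.

Beyond the top, the same two contacts are worth a second look near the product end, where the five-membered ring of the product takes its shape. How long are the two new bonds there, and where does the energy stand relative to the starting complex? At this place, 76% into the stretch of the path in which the bonds change, the electronic energy at B3LYP-D3(BJ)/def2-SVP in the gas phase stands at 4.8 kcal/mol below the complex of the two partners; C8-C6 is 1.62 Å long (bond order 0.89), O4-C5 is 1.92 Å long (0.62).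

There remains the question of the profile between the two ends: does it hold any resting place? On this the calculation is plain: the path has a single stage.

The last question is the order of the two new bonds. Each bond has a mark on the path that tells how far it has come. For the carbon-carbon bond, C8-C6 is half changed at 42% of the stretch of the path in which the bonds change. For the carbon-oxygen bond, O4-C5 is half changed at 61% of that stretch. As for the sequence, along the path O4-C5 lags behind C8-C6.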